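I start at the reactant end, with every bond as drawn. The step reads `CN(C)C(=O)[C:8]#[N+:3][N-:4]C.CS(=O)(=O)[C:6]#[N:2]>>CN(C)C(=O)[c:8]1[n:3][n:4](C)[c:6](S(C)(=O)=O)[n:2]1`. As drawn, from left to right, this step is a 1,3-dipolar cycloaddition of a nitrile imine to a cyano group.

I take the left side first. There are two molecules. In the first, C8 carries the dimethylamide group and is triple-bonded to N3, which bears a formal plus charge. N3 is joined to N4, which bears a formal minus charge and a methyl group. In the second, C6 carries the methylsulfonyl group and is triple-bonded to N2.

Now the right side. I count a ring of five atoms: C8, N3, N4, C6 and N2. N4 keeps its methyl group, C6 keeps the methylsulfonyl group, and C8 keeps the dimethylamide group. N3 and N2 carry no substituent. N2 stands between C8 and C6 in the ring.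

So two bonds must form, C8-N2 and N4-C6. Each one joins an atom of the first molecule to an atom of the second. As drawn, no bond breaks.

Two things stay open for me: where the transition state lies, and how the two new bonds share out their change. I commit to neither yet. I will take them one at a time, walking from the reactant end. First I fix my conventions. Unless the sentence names something else, read every energy as electronic energy at B3LYP-D3(BJ)/def2-SVP in the gas phase and every barrier as measured from the complex of the two partners. The charges are IAO charges and the bond orders are of Wiberg's kind, in the IAO basis.

I go to the top of the climb. Where does the transition state lie? The transition state comes at 34% of the stretch of the path in which the bonds change. I read C8-N2 and N4-C6 there: at 34% of the stretch of the path in which the bonds change, the electronic energy at B3LYP-D3(BJ)/def2-SVP in the gas phase is 5.1 kcal/mol above the complex of the two partners, with C8-N2 at 2.57 Å (bond order 0.16), N4-C6 at 1.95 Å (0.37).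

This saddle point carries a barrier of 5.1 kcal/mol at B3LYP-D3(BJ)/def2-SVP in the gas phase, in electronic energy, above the complex of the two partners. Recomputing the energy of the same structures gives a barrier of 8.3 kcal/mol at ωB97M-V/def2-TZVP//B3LYP-D3(BJ)/def2-SVP in the gas phase, in electronic energy, above the complex of the two partners.

How far have the two forming bonds come at this point? The two forming bonds have made 19% of their change in bond order at the transition state, on average: by that measure (under 40% early, over 60% late) it is early; where it lies on the way, in per cent of the stretch, is another measure.

Now the second open matter. Do C8-N2 and N4-C6 change together or one after the other? Along the path C8-N2 lags behind N4-C6. I mark where each bond stands on the way: N4-C6 is half changed at 48% of the stretch of the path in which the bonds change, and C8-N2 is half changed at 68% of that stretch. The path runs in one stage.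

Then I read C8-N2 and N4-C6 again: at 98% of the stretch of the path in which the bonds change, the electronic energy at B3LYP-D3(BJ)/def2-SVP in the gas phase is 51.7 kcal/mol below the complex of the two partners, with C8-N2 at 1.51 Å (bond order 1.18), N4-C6 at 1.37 Å (1.23).

Then, the path goes on beyond the point at 98% of that stretch: the energy there is still 27.6 kcal/mol above the minimum at the product end of the path. The whole step has a reaction energy of -79.3 kcal/mol at B3LYP-D3(BJ)/def2-SVP in the gas phase, in electronic energy, between the minima at the two ends of the path.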